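`C[C:4]#[N+:5][CH2-:6].CC(C)N(C)[C:3]#[N:8]`

Which bonds between the labelled atoms C3, C4, N5, C6 and N8 have to be made and broken in `C[C:4]#[N+:5][CH2-:6].CC(C)N(C)[C:3]#[N:8]>>CC(C)N(C)[C:3]1=[N:8][CH2:6][N:5]=[C:4]1C`?

As drawn, from left to right, this step is a 1,3-dipolar cycloaddition of a nitrile ylide to a nitrile.

Two bonds form, C4-C3 and C6-N8, and no bond breaks. On the left stands the nitrile ylide `[CH2-:6][N+:5]#[C:4]C`, a chain of C4, N5 and C6. C4 carries a methyl group and is triple-bonded to N5, which bears a formal positive charge; N5 is singly bonded to C6, a methylene end with a formal negative charge. The second reactant is the nitrile `CC(C)N(C)[C:3]#[N:8]`, in which C3-N8 is a triple bond. N8 is the terminal atom of that group and carries no substituent. C3 bears an amino nitrogen, and that nitrogen holds a methyl group and an isopropyl group. On the right stands one molecule, `C[C:4]1=[N:5][CH2:6][N:8]=[C:3]1N(C)C(C)C`, with a five-membered ring. In it C4-C3 joins the methyl-bearing carbon to the amino-bearing carbon, and C6-N8 joins the methylene carbon to the former nitrile nitrogen. C3-N8 is a double bond in the product, C4 is double-bonded to N5, and neither N5 nor C6 bears a formal charge.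

Electronic energies in the gas phase are used throughout; by reaction energy is meant the difference between the separate, relaxed molecules of the two sides; the geometries come from B3LYP-D3(BJ)/def2-SVP and stay the same at both levels. At M06-2X/def2-TZVP this step's reaction energy is -66.6 kcal/mol; at ωB97M-V/def2-TZVP it is -70.8 kcal/mol: a shift of -4.2 kcal/mol. Within the class, over 39 counted steps, the median shift is -3.8 kcal/mol and eight of ten fall between -4.1 kcal/mol and -3.3 kcal/mol; among those counted, this step lies under that span. As to a further step of the class, the class's rule gives its reaction energy at ωB97M-V/def2-TZVP as the one at M06-2X/def2-TZVP less 3.8 kcal/mol; the margin is 0.5 kcal/mol, that span's farthest reach from its median; that margin is on the change of level alone. Applied to this step, the rule turns -66.6 kcal/mol into -70.4 kcal/mol (less 3.8 kcal/mol), against -70.8 kcal/mol at ωB97M-V/def2-TZVP; 0.4 kcal/mol apart, inside the margin; since the margin is the span's longer side, a step beyond the end nearer the median can still lie inside it.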